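Question: what is the barrier of this step, and how does its value depend on the kind of energy, the level and the medium?

In `CC(C)(C)[C:4]1=[CH:6]C[CH:5]=[CH:7]1.N#C[C:9]#[CH:8]>>CC(C)(C)[C:4]1=[CH:7][C@@H:5]2C[C@H:6]1[C:9](C#N)=[CH:8]2`, the tert-butyl group sits on C4, next to the ring carbon C6, and the cyano group sits on C9, while C8 carries a hydrogen. C6 and C5 are the ends of the diene, joined through the ring methylene. Two bonds form: C6-C9 and C5-C8. C4-C7 rises to a double bond, while C6-C4 and C7-C5 drop to single bonds, and C9-C8 drops to a double bond. The reacting atoms form a ring of six atoms at the transition state. The step drawn here, read from left to right, is a Diels-Alder reaction with an alkyne as the dienophile.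

The forecaster reasoned that the ring would lock the diene in its reactive shape and that the cyano group would lower the orbital energy of the alkyne. It reasoned that the tert-butyl group would stand away from the forming bonds. The forecaster expected the barrier to stay close to that of the same pair without the tert-butyl group. The forecaster expected the step to trade two pi bonds for two sigma bonds. It reasoned that the tension of the bicyclic product would take back part of that gain.

Unless the sentence names something else, read every energy as electronic energy at ωB97M-V/def2-TZVP on geometries from B3LYP-D3(BJ)/def2-SVP in the gas phase and every barrier as measured from the separated molecules. The calculation gives the step a 14.8 kcal/mol barrier at ωB97M-V/def2-TZVP//B3LYP-D3(BJ)/def2-SVP in the gas phase, in electronic energy, above the separated molecules. The blind forecast of 18.0 kcal/mol for the barrier in electronic energy above the separated molecules at ωB97M-V/def2-TZVP//B3LYP-D3(BJ)/def2-SVP in the gas phase came out 3.2 kcal/mol too high.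

Zero-point energy comes in next, for a 16.2 kcal/mol barrier at ωB97M-V/def2-TZVP//B3LYP-D3(BJ)/def2-SVP in the gas phase, in electronic energy with zero-point energy, above the separated molecules. Enthalpy brings a 15.5 kcal/mol barrier at ωB97M-V/def2-TZVP//B3LYP-D3(BJ)/def2-SVP in the gas phase, in enthalpy, above the separated molecules. Free energy then gives a 27.4 kcal/mol barrier at ωB97M-V/def2-TZVP//B3LYP-D3(BJ)/def2-SVP in the gas phase, in free energy (harmonic, 1 atm), above the separated molecules. A change of standard state brings a 25.5 kcal/mol barrier at ωB97M-V/def2-TZVP//B3LYP-D3(BJ)/def2-SVP in the gas phase, in free energy (harmonic, 1 M), above the separated molecules. The treatment of low modes after Grimme gives each vibration an entropy between that of a harmonic oscillator and that of a free rotor, closer to the rotor the softer the vibration, while zero-point energy and enthalpy stay harmonic. With that treatment the step shows a 27.9 kcal/mol barrier at ωB97M-V/def2-TZVP//B3LYP-D3(BJ)/def2-SVP in the gas phase, in free energy (low modes after Grimme, 1 atm), above the separated molecules and a 26.0 kcal/mol barrier at ωB97M-V/def2-TZVP//B3LYP-D3(BJ)/def2-SVP in the gas phase, in free energy (low modes after Grimme, 1 M), above the separated molecules.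

The next question is what other levels give on the same geometries: with the saddle point and the minima on both sides kept as optimised at B3LYP-D3(BJ)/def2-SVP, the barrier in electronic energy above the separated molecules in the gas phase comes to 8.8 kcal/mol at B3LYP-D3(BJ)/def2-SVP, 7.1 kcal/mol at B3LYP-D3(BJ)/6-31G(d), 14.9 kcal/mol at M06-2X/def2-TZVP and 14.8 kcal/mol at ωB97M-V/def2-TZVP. One of these comparisons is simple to state: in electronic energy in the gas phase, the change from B3LYP-D3(BJ)/def2-SVP to B3LYP-D3(BJ)/6-31G(d)//B3LYP-D3(BJ)/def2-SVP lowers the barrier, counted from the separated molecules, by 1.7 kcal/mol. The other runs the opposite way: in electronic energy in the gas phase, the change from B3LYP-D3(BJ)/def2-SVP to M06-2X/def2-TZVP//B3LYP-D3(BJ)/def2-SVP raises the barrier, counted from the separated molecules, by 6.1 kcal/mol.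

Continuum media come last. For acetonitrile, the barrier, counted from the separated molecules, moves by 0.5 kcal/mol on the way from the gas phase into a conductor-like polarizable continuum model of acetonitrile, at B3LYP-D3(BJ)/def2-SVP, in electronic energy: the two values count as about the same, and the barrier, counted from the separated molecules, moves by 0.3 kcal/mol on the way from the gas phase into the SMD (solvation model based on density) continuum model of acetonitrile, at B3LYP-D3(BJ)/def2-SVP, in electronic energy: the two values count as about the same. For toluene, the barrier, counted from the separated molecules, moves by 0.2 kcal/mol on the way from the gas phase into a conductor-like polarizable continuum model of toluene, at B3LYP-D3(BJ)/def2-SVP, in electronic energy: the two values count as about the same, and the barrier, counted from the separated molecules, moves by 0.5 kcal/mol on the way from the gas phase into the SMD (solvation model based on density) continuum model of toluene, at B3LYP-D3(BJ)/def2-SVP, in electronic energy: the two values count as about the same.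

The step closes with a reaction energy of -34.8 kcal/mol at B3LYP-D3(BJ)/def2-SVP in the gas phase, in electronic energy, between the minima at the two ends of the path. It also carries a reaction energy of -37.9 kcal/mol at ωB97M-V/def2-TZVP//B3LYP-D3(BJ)/def2-SVP in the gas phase, in electronic energy, between the minima at the two ends of the path. A third figure is a reaction energy of -42.6 kcal/mol at ωB97M-V/def2-TZVP//B3LYP-D3(BJ)/def2-SVP in the gas phase, in electronic energy, between the separate, relaxed molecules of the two sides. The blind forecast of -36.0 kcal/mol for the reaction energy in electronic energy between the separate, relaxed molecules of the two sides at ωB97M-V/def2-TZVP//B3LYP-D3(BJ)/def2-SVP in the gas phase came out 6.6 kcal/mol too high.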